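Student: Which groups sit at the reacting atoms of `[N-:2]=[N+:5]=[O:9].COc1ccc(C[C:3]#[CH:4])cc1>>COc1ccc(C[c:3]2[o:9][n:5][n:2][cH:4]2)cc1`, and how does its barrier depend on the kind of calculation?

Tutor: Start with the alkyne. C3 is its inner carbon: it carries a methylene group, and that methylene links it to a benzene ring with a methoxy group in the para position. C4 is the terminal carbon and bears one hydrogen. The other molecule is a chain of three atoms with O9 at one end and N2 at the other; N5 stands in the middle with a formal positive charge, and N2 carries a formal negative charge. As drawn, from left to right, this step is a 1,3-dipolar cycloaddition of nitrous oxide to an alkyne. Each end of the chain meets one alkyne carbon: O9-C3 forms at the carbon with the methylene group, and N2-C4 forms at the carbon with the hydrogen. The drawn O9-N5 double bond drops to a single bond, and the C3-C4 triple bond becomes a double bond. The product is free of formal charges and holds a new five-membered ring: C3 now bears O9 and the methylene group, and C4 bears N2 and its hydrogen.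

Geometries from B3LYP-D3(BJ)/def2-SVP; on them electronic energies in the gas phase, barriers from the separated molecules. 31.2 kcal/mol at M06-2X/def2-TZVP, 27.9 kcal/mol at ωB97M-V/def2-TZVP: this step's barrier moves by -3.3 kcal/mol between the two. That move has a median of -3.2 kcal/mol in its class (119 steps computed alike) and runs from -3.5 kcal/mol to -3.0 kcal/mol in eight of ten: this step lies inside that span. The ωB97M-V/def2-TZVP barrier of a next step computed alike is estimated from its M06-2X/def2-TZVP barrier by adding the class's median, and 0.3 kcal/mol is the allowance: in eight of ten cases or more a counted step stayed within the allowance. With nothing added this step's barriers at M06-2X/def2-TZVP and at ωB97M-V/def2-TZVP lie 3.3 kcal/mol apart; once the median is added the distance is 0.1 kcal/mol (the sum: 28.0 kcal/mol): within the allowance. This step belongs to the 119 steps counted.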